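`[CH:8]#[N+:5][O-:6].O=C1CCC[CH:9]=[C:2]1Cl`

The ring of atoms in which the bonds change counts five, C8, N5 and O6 from one molecule and C9 and C2 from the other: `[CH:8]#[N+:5][O-:6].O=C1CCC[CH:9]=[C:2]1Cl>>O=C1CCC[C@@H:9]2[CH:8]=[N:5][O:6][C@:2]12Cl`. The step drawn here, read from left to right, is a 1,3-dipolar cycloaddition of a nitrile oxide to an alkene.

The nitrile oxide `[CH:8]#[N+:5][O-:6]` is a chain of three heavy atoms: C8 carries one hydrogen and a triple bond to N5, N5 bears a positive formal charge, and O6 bears a negative one. The alkene `O=C1CCC[CH:9]=[C:2]1Cl` is a six-membered cyclic ketone. Its carbon-carbon double bond is C9-C2, where C2 carries a chlorine atom and stands next to the carbonyl carbon, and C9 carries one hydrogen. The product `O=C1CCC[C@@H:9]2[CH:8]=[N:5][O:6][C@:2]12Cl` is a single molecule with two fused rings: the six-membered ketone ring and a new five-membered ring, which share the C9-C2 bond. Two bonds form, C8-C9 and O6-C2. C9-C2 drops to a single bond. C8-N5, drawn triple in the nitrile oxide, is drawn double in the product. No bond between labelled atoms is gone from the drawing. The product carries no formal charge on N5 or O6. C9 and C2 are both drawn as stereocentres in the product, C9 with its one hydrogen and C2 with its chlorine.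

The class is one in which two molecules become one; geometries, harmonic frequencies and energies are all computed at B3LYP-D3(BJ)/def2-SVP in the gas phase; the two reaction energies told here are taken between the separate, relaxed molecules of the two sides, as the product side's energy less the reactant side's; 298.15 K, every species an ideal gas at 1 atm. This step's reaction energy is -37.4 kcal/mol in electronic energy and -20.8 kcal/mol in free energy: a correction of +16.6 kcal/mol. Two molecules end as one, so free motion has turned into vibration: the entropy term alone comes to +13.8 kcal/mol; beside the entropy term stands +2.8 kcal/mol of zero-point energy and thermal enthalpy. Across all classes, over 22,021 computed steps in which two molecules become one (none larger than 28 non-hydrogen atoms), the correction has a median of +18.1 kcal/mol, and four in five lie between +16.1 kcal/mol and +19.7 kcal/mol; for a step whose class is not counted, that gives: electronic reaction energy plus 18.1 kcal/mol, margin 2.0 kcal/mol. That count is mostly of cycloadditions, though, and a whole class of any kind can lie outside its margin, often at about 15 kcal/mol. In this class by itself 1,539 steps are counted: a median correction of +17.3 kcal/mol, with four in five from +15.4 kcal/mol to +18.5 kcal/mol; the step told here stands inside that range. The finer rule puts the reaction energy in free energy of a further step of the class at its electronic reaction energy plus 17.3 kcal/mol, margin 1.9 kcal/mol (how far that range reaches from its median); what the margin covers is the correction's spread, not the error of a reaction energy. For this step the coarser estimate is -19.3 kcal/mol, the computed value -20.8 kcal/mol: 1.5 kcal/mol away, inside the coarser rule's margin of 2.0 kcal/mol. With the class known, -37.4 kcal/mol plus 17.3 kcal/mol comes to -20.1 kcal/mol, which leaves 0.7 kcal/mol to the computed -20.8 kcal/mol, inside the class's margin of 1.9 kcal/mol; on this step the class's rule is the closer of the two. This step's electronic reaction energy is better taken from ωB97M-V/def2-TZVP, which on the same geometries gives -45.0 kcal/mol.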